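In `C=C(c1ccccn1)/[CH:4]=[CH:9]\[CH:7]=[CH:6]/[CH3:1]>>C=C(c1ccccn1)[CH2:4]/[CH:9]=[CH:7]\[CH:6]=[CH2:1]`, the bond to be made is H1-C4 and the bond to be broken is H1-C1. On the left, C1 is a methyl carbon on the end of a chain of alternating double bonds. C4 stands at the other end of that chain, joined to the carbon that bears the terminal methylene and the pyridine ring. On the right, C4 carries the former H1 and C1 has become a methylene end. The drawn double bonds change places as well: C1-C6 rises to a double bond, C7-C9 rises to a double bond, C6-C7 drops to a single bond and C9-C4 drops to a single bond. The step drawn here, read from left to right, is a [1,5]-sigmatropic hydrogen shift.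

When I read a barrier in a paper, the first thing I ask is which level gave it. The saddle point of this step and the minima on both sides were optimised at B3LYP-D3(BJ)/def2-SVP, in the gas phase. Every other level here is a single point on those same structures. That leaves three things open for anyone planning around this step. How high is the barrier at each level? What reaction energy does each level give? How far does each barrier sit from the one at the level of the structures?

Unless something else is named, barriers are counted from the reactant at its lowest located minimum and given in electronic energy, in the gas phase, at B3LYP-D3(BJ)/def2-SVP. Our starting value for this step is a barrier of 36.8 kcal/mol above the reactant at its lowest located minimum, in electronic energy at B3LYP-D3(BJ)/def2-SVP in the gas phase.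

Now the single points on the same saddle point. The calculation arrives at a barrier of 39.4 kcal/mol above the reactant at its lowest located minimum, in electronic energy at M06-2X/6-31G(d)//B3LYP-D3(BJ)/def2-SVP in the gas phase. The next entry is a barrier of 34.9 kcal/mol above the reactant at its lowest located minimum, in electronic energy at PBE0-D3(BJ)/def2-SVP//B3LYP-D3(BJ)/def2-SVP in the gas phase. The third single point brings a barrier of 39.5 kcal/mol above the reactant at its lowest located minimum, in electronic energy at ωB97M-V/def2-TZVP//B3LYP-D3(BJ)/def2-SVP in the gas phase.

Next comes the other end of the path, the product `C=C/C=C\CC(=C)c1ccccn1` set against the reactant `C=C(/C=C\C=C/C)c1ccccn1`. This pair starts with a 2.1 kcal/mol reaction energy between the reactant and the product, each at its lowest located minimum, in electronic energy at B3LYP-D3(BJ)/def2-SVP in the gas phase. The single points then give a 1.8 kcal/mol reaction energy between the reactant and the product, each at its lowest located minimum, in electronic energy at M06-2X/6-31G(d)//B3LYP-D3(BJ)/def2-SVP in the gas phase. Then comes a 2.4 kcal/mol reaction energy between the reactant and the product, each at its lowest located minimum, in electronic energy at PBE0-D3(BJ)/def2-SVP//B3LYP-D3(BJ)/def2-SVP in the gas phase. The last entry is a 0.5 kcal/mol reaction energy between the reactant and the product, each at its lowest located minimum, in electronic energy at ωB97M-V/def2-TZVP//B3LYP-D3(BJ)/def2-SVP in the gas phase.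

That leaves the distance of each barrier from the level of the structures, taken in the same order as before. In electronic energy in the gas phase, the change from B3LYP-D3(BJ)/def2-SVP to M06-2X/6-31G(d)//B3LYP-D3(BJ)/def2-SVP raises the barrier, counted from the reactant at its lowest located minimum, by 2.6 kcal/mol. In electronic energy in the gas phase, the change from B3LYP-D3(BJ)/def2-SVP to PBE0-D3(BJ)/def2-SVP//B3LYP-D3(BJ)/def2-SVP lowers the barrier, counted from the reactant at its lowest located minimum, by 1.9 kcal/mol. In electronic energy in the gas phase, the change from B3LYP-D3(BJ)/def2-SVP to ωB97M-V/def2-TZVP//B3LYP-D3(BJ)/def2-SVP raises the barrier, counted from the reactant at its lowest located minimum, by 2.7 kcal/mol.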